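`C/[C:2](C1OCCO1)=[S+:8]\[O-:6].COC(=O)[CH:4]=[CH2:9]`

Notes for later, on this oxathiolane-forming step. Start with C2 in `C/[C:2](C1OCCO1)=[S+:8]\[O-:6]`: it carries a methyl group and a dioxolane ring, joined through the ring carbon that stands between the two ring oxygens, and it is double-bonded to S8. S8 bears the formal plus charge and is also bonded to O6, which bears the formal minus charge. That gives a chain of three atoms, C2, S8, O6, with a carbon at one end and an oxygen at the other. The second reactant is methyl acrylate, `COC(=O)[CH:4]=[CH2:9]`. C4 has the ester group and one hydrogen on it, C9 is the methylene end, and a double bond joins the two.

The reaction as drawn is `C/[C:2](C1OCCO1)=[S+:8]\[O-:6].COC(=O)[CH:4]=[CH2:9]>>COC(=O)[C@@H:4]1[C@@:2](C)(C2OCCO2)[S:8][O:6][CH2:9]1`. Reading across the arrow, the two ends of the chain pick up the two ends of the double bond. C2 meets C4, the carbon with the ester group, and O6 meets C9, the methylene end. C2-C4 is a new bond and O6-C9 is a new bond, in the same step. C2-S8 drops to a single bond. C4-C9 drops to a single bond. The product has a ring of five atoms, running C2, S8, O6, C9, C4, and it carries no formal charges. C2 now has four neighbours other than hydrogen: the methyl group, the dioxolane ring, S8 and C4. The ester group stands on C4, the next ring atom along, and C9 stays a methylene. The saddle point of this step is the exo one, with the ester carbonyl group s-trans to the C4-C9 double bond, and at this saddle point the reacting atoms form a ring of five atoms.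

No structure was relaxed in a solvent: each number there rests on single points at the gas-phase geometries and is set against the gas phase; energies are electronic, at B3LYP-D3(BJ)/def2-SVP, the barrier counted from the complex of the two partners; 0.5 kcal/mol or less counts as about the same. In the calculation this saddle point has a barrier of 17.4 kcal/mol in the gas phase. With the conductor-like model, acetonitrile raises the barrier by 1.2 kcal/mol; toluene raises it by 0.7 kcal/mol. With SMD, acetonitrile raises the barrier by 0.9 kcal/mol; toluene raises it by 0.5 kcal/mol: the second counts as about the same as in the gas phase. Which of the two continuum models is used, the conductor-like one or SMD, moves the barrier by no more than 0.5 kcal/mol for either solvent. The charges are IAO charges. The labelled atoms are C2, the carbon with the methyl group and the dioxolane ring, then S8 and O6 next to it, and C4 and C9 of the acrylate double bond: C2-C4 and O6-C9 are the new bonds, C2-S8 and C4-C9 each drop to a single bond, and S8-O6 is drawn single on both sides. At the transition state the labelled atoms bear 0.51 e less charge, signs aside, than at the reactant end of the path. Take 100 steps computed alike whose labelled atoms bear over 0.10 e less charge, signs aside, at the transition state: acetonitrile in the conductor-like model lowers the barrier in 31 of them, leaves it about the same in 35 and raises it in 34; this step is among the 34 with the higher barrier; in SMD acetonitrile raises this step's barrier. The def2-SVP basis is too small for the bonds of oxidised sulfur. B3LYP-D3(BJ)/def2-SVP puts this step's gas-phase barrier too low: on the same geometries ωB97M-V/def2-TZVP gives 26.1 kcal/mol.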